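Student: What does this ketone lose, and which bonds change on its way to the diene?

Tutor: Start with the groups in the drawing, `C[C@H:4]1[CH:6]=[C:1](C2CCC2)[CH2:7][C:3]1=[O:5]>>C/[CH:4]=[CH:6]\[C:1](C1CCC1)=[CH2:7].[C-:3]#[O+:5]`: the carbonyl carbon C3 has C4, which carries a methyl group, on one side and the methylene carbon C7 on the other. As drawn, from left to right, this step is a cheletropic loss of carbon monoxide from a cyclic ketone to a diene. The ketone is a ring of five atoms, C3, C4, C6, C1 and C7, with a double bond between C6 and C1. C4 carries one hydrogen besides its methyl group and is a stereocentre, C6 carries one hydrogen, and C1 carries a cyclobutyl group. C4-C3 breaks and C7-C3 breaks, and C3 leaves with O5 as carbon monoxide, with C3-O5 rising to a triple bond. C4-C6 rises to a double bond, drawn with the methyl group and C1 cis across it. C1-C7 rises to a double bond, which makes C7 a methylene end of the diene. C6-C1 drops to a single bond. The stereocentre at C4 is gone in the diene. A solvent model enters by single points alone, on the geometries optimised in the gas phase; barriers are told in electronic energy, at B3LYP-D3(BJ)/def2-SVP; the zero of every barrier is the reactant at its lowest located minimum. This step's barrier is 59.3 kcal/mol in a conductor-like polarizable continuum model of acetonitrile and 60.5 kcal/mol in the SMD (solvation model based on density) continuum model of acetonitrile: the change of model shifts the barrier by +1.2 kcal/mol. Among the steps counted for the class, 453 in all, the shift of the barrier has +1.3 kcal/mol as its median and +1.0 kcal/mol to +2.1 kcal/mol as the span of eight in ten; this step belongs to those counted and lies within that span. Where a further step of this class comes in, its barrier in the conductor-like model of acetonitrile plus 1.3 kcal/mol stands for the one in the SMD model of acetonitrile, in most cases within 0.8 kcal/mol, the span's greatest distance from the median; the margin is as wide as the shift scatters in the class and says nothing of a model's accuracy; at 0.8 kcal/mol the margin is over half of the median's 1.3 kcal/mol: the rule says which way the barrier shifts rather than how far. This step's barrier by the rule is 59.3 kcal/mol plus 1.3 kcal/mol, which is 60.6 kcal/mol, while the SMD model of acetonitrile gives 60.5 kcal/mol, and that leaves 0.1 kcal/mol, inside the margin; without the 1.3 kcal/mol of the rule the gap is 1.2 kcal/mol.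

How often such an estimate holds was counted on some computed cases of the class; for further cases it may hold less often.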